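As drawn in `CC(=O)[C:3](C)=[N+:1]=[N-:6].[CH2:4]=[CH2:7]>>CC(=O)[C@@:3]1(C)[N:1]=[N:6][CH2:7][CH2:4]1`, the carbon atom C3 of the diazo compound `CC(=O)[C:3](C)=[N+:1]=[N-:6]` bears a methyl group and an acetyl group, and the carbonyl carbon of that acetyl group stands directly next to C3. As drawn, from left to right, this step is a 1,3-dipolar cycloaddition of a diazo compound to an alkene. C3 carries no hydrogen: its three neighbours are the methyl carbon, the carbonyl carbon and N1. The nitrogen chain runs from C3 through N1 to the terminal atom N6, with the formal positive charge drawn on N1 and the formal negative charge on N6. The carbonyl oxygen stands two bonds away from C3 and is no reacting atom. The alkene `[CH2:4]=[CH2:7]` is bare: C4 and C7 are methylene carbons joined by a double bond, and each carries two hydrogens and no other group.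

Two bonds form in this step. C3-C4 is a new bond between the substituted carbon of the diazo compound and one methylene carbon, and N6-C7 is a new bond between the terminal nitrogen and the other methylene carbon. C3-N1 drops to a single bond, and C4-C7 drops to a single bond. N1-N6 is drawn as a double bond on both sides of the arrow. The formal charges of N1 and N6 are gone in the product `CC(=O)[C@:3]1(C)[CH2:4][CH2:7][N:6]=[N:1]1`, where both nitrogens are drawn neutral. That product is a ring that runs C3, N1, N6, C7, C4 and back to C3. C3 now has four different neighbours, the methyl carbon, the carbonyl carbon, N1 and C4, and the product is drawn with a defined configuration at that atom. N6, with a single neighbour in the diazo compound, is bonded to N1 and C7 in the ring. C4 stands between C3 and C7, C7 between C4 and N6, and each keeps its two hydrogens. The methyl and acetyl groups pass into the product unaltered, both on C3, so the carbonyl group stands next to the ring and outside it.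

The drawings name these changes and leave open how far each has come at any point of the path. A path was followed from the saddle point down to both ends. At that saddle point the reacting atoms form a ring of five atoms, and the acetyl carbonyl group is s-trans to the reacting C3-N1 double bond.

At B3LYP-D3(BJ)/def2-SVP in the gas phase: electronic energies, counted from the complex of the two partners; a bond's progress is the share made of its change in Wiberg bond order between the path's two ends. 17.4 kcal/mol is the barrier, -22.2 kcal/mol the reaction energy. The saddle point in numbers: C3-C4 2.22 Å (bond order 0.36) and N6-C7 2.18 Å (bond order 0.36). The 657 steps of its class, computed alike, have a median of 34% for how far the two forming bonds have come at the saddle point, and eight of ten lie between 27% and 39%; here it is 36% on the mean: this step lies inside that span. Up to a reaction energy of -23.3 kcal/mol, their median, these steps make up the more downhill half, with saddle points at a median of 32%; the other half at 37%: in this class the bonds have come less far at the saddle points of the more downhill steps; this step is of the less downhill half. Beside two other classes computed alike, from the most downhill on, each with its median reaction energy and the median of how far the bonds have come at its saddle points: an epoxidation of an alkene by a peracid (the Prilezhaev reaction), 120 steps: -52.6 kcal/mol, 28%; this step's class, 657 steps: -23.3 kcal/mol, 34%; a loss of dihydrogen from a cyclohexa-1,4-diene to an arene, 45 steps: -3.4 kcal/mol, 47%. For steps of this kind the more reliable ωB97M-V/def2-TZVP puts the reaction energy about 8 kcal/mol lower than B3LYP-D3(BJ)/def2-SVP does, which would make it about -30 kcal/mol for this step. At ωB97M-V/def2-TZVP the median reaction energy for this step's class would be about -31 kcal/mol in place of -23.3 kcal/mol.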